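Start with the enal, `O=C/[CH:3]=[CH:8]/C(F)(F)F`. The formyl group sits on C3 and the trifluoromethyl group sits on C8, one on each carbon of its double bond. Neither of these groups changes anywhere in the series.

The partner in the allyl member is the dipole `C=CC[N+:2](=[CH2:4])[O-:1]`. Its middle atom N2 carries three things: the oxygen O1, the methylene carbon C4 and the allyl group. The whole step as drawn is `C=CC[N+:2](=[CH2:4])[O-:1].O=C/[CH:3]=[CH:8]/C(F)(F)F>>C=CC[N:2]1[CH2:4][C@H:3](C=O)[C@@H:8](C(F)(F)F)[O:1]1`. The new bond C4-C3 forms and the new bond O1-C8 forms, closing a five-membered ring of O1, N2, C4, C3 and C8. C3-C8 drops to a single bond, and so does C4-N2.

The other three dipoles are `[CH2:4]=[N+:2]([O-:1])CC` with ethyl, `[CH2:4]=[N+:2]([O-:1])C1CC1` with cyclopropyl and `[CH2:4]=[N+:2]([O-:1])CC(=O)OC` with (methoxycarbonyl)methyl. Only the group on N2 differs from member to member. It stands on the middle atom of the dipole, so neither C4 nor O1 carries it, and it takes part in neither new bond. Three of the groups reach N2 through a methylene carbon. Beyond that carbon, ethyl has a methyl group, allyl has a carbon-carbon double bond and the fourth member has an ester group. Cyclopropyl reaches N2 through a carbon of a ring of three carbons.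

What might one guess from these drawings alone? The forecaster reasoned that the barrier would follow how much each group pushes electron density into the dipole. The forecaster expected that ethyl would have the lowest barrier as a plain saturated donor. Cyclopropyl should come next because its ring bonds would feed the dipole about as well as ethyl while its attachment carbon would draw slightly on the framework. Allyl should rank third because the double bond at the far end of the group would pull a little density away. The forecaster reasoned that the ester carbonyl would withdraw density from the dipole and give the highest barrier of the four.

How high is each climb, and what comes along with it? A word before the numbers: energies are given in electronic energy at ωB97M-V/def2-TZVP//B3LYP-D3(BJ)/def2-SVP in the gas phase and a barrier is counted from the separated molecules, unless something else is named. The members are compared by their exo transition states, and the endo ones are left out.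

Now the barriers. The blind forecast that the barriers would rise in the order the ethyl member, the cyclopropyl member, the allyl member and the (methoxycarbonyl)methyl member does not hold: in rising order of the barrier in electronic energy above the separated molecules at ωB97M-V/def2-TZVP//B3LYP-D3(BJ)/def2-SVP in the gas phase: the (methoxycarbonyl)methyl member, 4.0 kcal/mol, and the allyl member, 4.7 kcal/mol, about the same; the ethyl member, 6.0 kcal/mol; the cyclopropyl member, 8.3 kcal/mol. That amounts to a range of 4.3 kcal/mol between the lowest and the highest value of the barrier in electronic energy above the separated molecules at ωB97M-V/def2-TZVP//B3LYP-D3(BJ)/def2-SVP in the gas phase in the series. The method used for the geometries gives a range of 5.6 kcal/mol between the lowest and the highest value of the barrier in electronic energy above the separated molecules at B3LYP-D3(BJ)/def2-SVP in the gas phase in the series.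

What does each ring closure give back? The calculation has a reaction energy for the allyl member of -35.2 kcal/mol in electronic energy between the separate, relaxed molecules of the two sides at ωB97M-V/def2-TZVP//B3LYP-D3(BJ)/def2-SVP in the gas phase. Then comes a reaction energy for the ethyl member of -34.1 kcal/mol in electronic energy between the separate, relaxed molecules of the two sides at ωB97M-V/def2-TZVP//B3LYP-D3(BJ)/def2-SVP in the gas phase. The third figure is a reaction energy for the cyclopropyl member of -34.7 kcal/mol in electronic energy between the separate, relaxed molecules of the two sides at ωB97M-V/def2-TZVP//B3LYP-D3(BJ)/def2-SVP in the gas phase. The fourth is a reaction energy for the (methoxycarbonyl)methyl member of -38.1 kcal/mol in electronic energy between the separate, relaxed molecules of the two sides at ωB97M-V/def2-TZVP//B3LYP-D3(BJ)/def2-SVP in the gas phase.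

Does the reaction energy go along with the barrier here?

Among the four members, in every pair that differs in both, the lower barrier in electronic energy above the separated molecules at ωB97M-V/def2-TZVP//B3LYP-D3(BJ)/def2-SVP in the gas phase goes with the lower reaction energy between the separate, relaxed molecules of the two sides; in two further pairs the barrier differs though the reaction energy does not.

Next come the structures at the saddle point. The optimised geometries have lengths of 2.21 Å for C4-C3 and 1.96 Å for O1-C8 at the transition state of the allyl member, and lengths of 2.21 Å for C4-C3 and 1.96 Å for O1-C8 at the transition state of the ethyl member. Beside them stand lengths of 2.19 Å for C4-C3 and 1.95 Å for O1-C8 at the transition state of the cyclopropyl member, and lengths of 2.23 Å for C4-C3 and 1.98 Å for O1-C8 at the transition state of the (methoxycarbonyl)methyl member.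

How far have the new bonds come at that point? On the measure used, the bond orders are of Wiberg's kind, in the IAO basis, at B3LYP-D3(BJ)/def2-SVP. Take the three partners that reach N2 through a methylene carbon. The two forming bonds have made 39% of their change in bond order on average at the transition state of the allyl member, and the transition state of the allyl member is early. The two forming bonds have made 39% of their change in bond order on average at the transition state of the ethyl member; the transition state of the ethyl member is early. The transition state of the (methoxycarbonyl)methyl member is early, and the two forming bonds have made 37% of their change in bond order on average at the transition state of the (methoxycarbonyl)methyl member.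

And how evenly do the two new bonds share the work? The saddle points show a synchronicity of 0.93 at the transition state of the allyl member and a synchronicity of 0.93 at the transition state of the ethyl member. Beside them are a synchronicity of 0.93 at the transition state of the (methoxycarbonyl)methyl member and a synchronicity of 0.94 at the transition state of the cyclopropyl member.

That leaves the ring of three carbons on N2. The two forming bonds have made 41% of their change in bond order on average at the transition state of the cyclopropyl member. The transition state of the cyclopropyl member is central, and at the transition state of the cyclopropyl member, O1-C8 and C4-C3 are about equally far along.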